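`O=[C:2]1[CH2:9][C:1](Cl)=[C:8](Cl)[CH2:6][O:3]1>>O=[C:2]=[O:3].Cl[C:1](=[CH2:9])[C:8](Cl)=[CH2:6]`

`COC(=O)c1ccc([C:1]2=[C:8](Cl)[CH2:6][O:3][C:2](=O)[CH2:9]2)cc1>>COC(=O)c1ccc([C:1]([C:8](Cl)=[CH2:6])=[CH2:9])cc1.O=[C:2]=[O:3]`

The pair shown is made of two reactions of a single class: from left to right as drawn, a retro-hetero-Diels-Alder loss of carbon dioxide from a 3,6-dihydro-2-pyranone to a diene each time.

Same in both: the left-hand side is one molecule, a six-membered ring with one oxygen atom in it, and the right-hand side is two molecules, carbon dioxide and an open-chain diene. Reading round the ring: O3, C2, C9, C1, C8, C6, then back to O3. C2 carries the carbonyl oxygen, C1 and C8 share the ring's double bond, C9 and C6 are methylene carbons, and C8 carries a chlorine.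

Bond changes, noted once for both members: C9-C2 breaks and C6-O3 breaks, which opens the ring and gives two separate molecules. C9-C1 rises to a double bond, C8-C6 rises to a double bond, O3-C2 rises to a double bond, and C1-C8 drops to a single bond. C2 and O3 end up in the carbon dioxide; C9, C1, C8 and C6 make up the diene, with C9 and C6 as its methylene ends.

The one group that changes stands on C1: a chlorine in the chloro member, a para-substituted benzene ring in the 4-(methoxycarbonyl)phenyl member. On the left, C1 is a ring atom between C9 and C8; on the right, it is an inner diene carbon, still bearing that group. Either way the group sits directly on an atom whose bonds change. In the 4-(methoxycarbonyl)phenyl member, the benzene carbon bonded to C1 is next to such an atom, and the ester group stands para to that carbon, further off.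

Neither the kind of energy nor the level changes: each number is an electronic reaction energy at B3LYP-D3(BJ)/def2-SVP; lower means further towards the negative; at 1.0 kcal/mol or less apart, two reaction energies are too close to call; for both members the reaction energy is taken between the separate, relaxed molecules of the two sides, right-hand side less left-hand side; the structures of reactants and products were optimised once, in the gas phase, and both media use them.

For the reaction energy in the gas phase the calculation returns 1.4 kcal/mol for the chloro member and 3.0 kcal/mol for the 4-(methoxycarbonyl)phenyl member: the chloro member is lower in reaction energy by 1.6 kcal/mol.

The chloro member's reaction energy in a conductor-like polarizable continuum model of acetonitrile amounts to 4.7 kcal/mol, the 4-(methoxycarbonyl)phenyl member's to 6.8 kcal/mol: the chloro member is lower in reaction energy by 2.1 kcal/mol.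

Subtracting the chloro member's reaction energy from the 4-(methoxycarbonyl)phenyl member's gives the energy of a formal exchange: the 4-(methoxycarbonyl)phenyl member's reaction forwards, the chloro member's backwards.

Putting the conductor-like model of acetonitrile in place of the gas phase shifts the chloro member's reaction energy by +3.3 kcal/mol and the 4-(methoxycarbonyl)phenyl member's by +3.8 kcal/mol; the difference between the two changes by 0.5 kcal/mol, from +1.6 kcal/mol to +2.1 kcal/mol.

Within the class (300 counted pairs from 247 reactions), one reaction energy shifts by 3.2 kcal/mol and a pair's difference by 0.5 kcal/mol (median sizes); in eight pairs out of ten the difference changes by 1.0 kcal/mol at most; 215 pairs can be ranked in the gas phase, and in the conductor-like model of acetonitrile the ranking is unchanged in 198, reversed in 1 and lost, as too close, in 16; this pair was itself counted.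

If the pair is a new one of this class, the difference in the conductor-like model of acetonitrile can be put equal to the one in the gas phase, a rule that is off by 1.0 kcal/mol or less eight times out of ten; of the 215 ranked pairs the ranking survives in 198; for a single reaction energy the median shift is 3.2 kcal/mol, two times the difference's 0.5 kcal/mol or more; the counts compare one setting with the other and give no verdict on the continuum model.

This pair's own difference changes by 0.5 kcal/mol between the two settings, within the rule's 1.0 kcal/mol; and the chloro member keeps the lower reaction energy from the gas phase to the conductor-like model of acetonitrile.

How often such an estimate holds was counted on some computed cases of the class; for further cases it may hold less often.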